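`[H]/N=C(/C)[N:3](C)[CH2:5][CH3:4]`

Which of the bonds C4-H5, C5-H5 and C5-C4 have to be made and which broken in `[H]/N=C(/C)[N:3](C)[CH2:5][CH3:4]>>[H]/N=C(C)\[N+:3](C)=[C-:5]\[H].[CH4:4]`? This step is classed by the bonds that change in it: a carbon-hydrogen bond forms, a carbon-carbon bond breaks, a carbon-hydrogen bond breaks and a carbon-nitrogen single bond becomes a double bond; the other members are steps that start from one molecule, taken from two public data sets and computed anew, that share this pattern. The class takes in which changing bonds share an atom and leaves out all else in a structure; in size the members go up to 10 non-hydrogen atoms.

What is the molecule that reacts? It is an amidine, `[H]/N=C(/C)[N:3](C)[CH2:5][CH3:4]`. The amidine carbon bears a methyl group and is joined by a double bond to an imine nitrogen, which carries one hydrogen, and by a single bond to N3. N3 carries three groups: the amidine carbon, a methyl group and an ethyl group.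

Where in that molecule are the reacting atoms? They lie in the ethyl group and at N3. C5 is the methylene carbon of the ethyl group, bonded to N3, to C4, to H5 and to one further hydrogen. C4 is the methyl end of the ethyl group and carries three hydrogens.

Which bonds change between these atoms? C5-C4 breaks and C5-H5 breaks. C4-H5 forms. C5-N3 rises to a double bond.

What do the reacting atoms form at the saddle point? C4, H5 and C5 form a three-membered ring there, and N3 lies outside it.

What is new in the products? C4 with its three hydrogens and H5 is methane, `C`. In the other product, `[H]/[C-:5]=[N+:3](C)/C(C)=N\[H]`, C5 bears one hydrogen and a formal negative charge, and N3 bears a formal positive charge.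

The two barriers are taken from the minimum at the reactant end of the path; one level serves throughout, B3LYP-D3(BJ)/def2-SVP, for geometries and harmonic frequencies too; free energies are for an ideal gas at 1 atm, 298.15 K; in this class one molecule passes through the saddle point. The Gibbs free energy of activation is the electronic barrier plus the changes in zero-point energy and thermal enthalpy, plus the entropy term, which is minus the temperature times the change in entropy. This step's barrier: 79.1 kcal/mol in electronic energy, 72.7 kcal/mol in free energy; the correction is -6.4 kcal/mol. One molecule keeps its translation and nearly all its rotation: the entropy term alone comes to -1.5 kcal/mol. Among 89 steps of this class the correction runs from -6.4 kcal/mol to -4.3 kcal/mol in four cases of five, with -5.5 kcal/mol as its median; the step told here lies at the lower end of that range. With 5.5 kcal/mol taken off, the electronic barrier met the barrier in free energy within 1.2 kcal/mol in at least four of five counted steps; the same serves for a further step of the class. Here: 79.1 kcal/mol less 5.5 kcal/mol leaves 73.6 kcal/mol, against 72.7 kcal/mol computed: 0.9 kcal/mol apart, inside the margin.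

How often such an estimate holds was counted on some computed cases of the class; for further cases it may hold less often.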